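`Cl[C:2]([CH:4]=[CH2:1])=[CH2:6].C/[CH:9]=[CH:5]/[N+](=O)[O-]`

Two new bonds have to be made in this cycloaddition, C1-C9 and C6-C5, between the diene `Cl[C:2]([CH:4]=[CH2:1])=[CH2:6]` and an alkene that carries a methyl group on C9. Within the diene, C1-C4 and C2-C6 each drop to a single bond, and C4-C2 rises to a double bond. In the alkene, C9-C5 drops to a single bond. The reacting atoms form a ring of six atoms at the transition state, and the approach is endo in both cases treated here.

The two reactions differ in one group only, the one on C5. The nitro member uses `C/[CH:9]=[CH:5]/[N+](=O)[O-]` and gives `C[C@@H]1CC=C(Cl)C[C@H]1[N+](=O)[O-]`. The cyano member uses `C/[CH:9]=[CH:5]/C#N` and gives `C[C@H:9]1[CH2:1][CH:4]=[C:2](Cl)[CH2:6][C@@H:5]1C#N`. The varied group thus sits directly on an atom that gains a bond, C5, and next to C9, the other alkene carbon. The chlorine on C2 and the methyl group on C9 are common to both. What does the exchange do to the barrier? Does it alter the lengths of the two forming bonds at the saddle point, and where does each reaction end in energy?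

For what follows, energies are given in electronic energy at ωB97M-V/def2-TZVP//B3LYP-D3(BJ)/def2-SVP in the gas phase, unless something else is named, and a barrier is counted from the separated molecules. On the barrier, the computed result is that going from the nitro member to the cyano member raises the barrier in electronic energy above the separated molecules at ωB97M-V/def2-TZVP//B3LYP-D3(BJ)/def2-SVP in the gas phase by 4.0 kcal/mol, from 19.1 kcal/mol to 23.1 kcal/mol.

The bond to ask about next is C6-C5, which ends at the substituted carbon, set against its partner C1-C9. In the optimised structure, C6-C5 at the transition state of the nitro member, 2.33 Å, is longer than C1-C9, 2.18 Å. Turning to the other alkene, C6-C5 at the transition state of the cyano member, 2.33 Å, is longer than C1-C9, 2.19 Å.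

How far has each bond come in its change of bond order? Here the bond orders are of Wiberg's kind, in the IAO basis, at B3LYP-D3(BJ)/def2-SVP. Set side by side, the two members are about the same in the C1-C9 distance, the C6-C5 distance, the share of its change in bond order that C1-C9 has made and the share of its change in bond order that C6-C5 has made, all at the transition state. As to the position of the saddle point along the path, the transition state is early in both members.

There remains the end of the step, the cyclohexene with its two adjacent stereocentres at C9 and C5. According to the calculation, the reaction energy in electronic energy between the separate, relaxed molecules of the two sides at ωB97M-V/def2-TZVP//B3LYP-D3(BJ)/def2-SVP in the gas phase for the nitro member, -49.5 kcal/mol, is lower than that for the cyano member, -46.4 kcal/mol.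

A last point concerns the energies obtained directly with the method used for the geometries, where the barrier in electronic energy above the separated molecules at B3LYP-D3(BJ)/def2-SVP in the gas phase for the nitro member, 12.5 kcal/mol, is lower than that for the cyano member, 17.0 kcal/mol.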